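Notes to self on `C/[N:4]=[N:5]/[C:8]1(C)CN[C:9]1=O>>C[N:4]1[N:5]=[C:8](C)CN[C:9]1=O`. Start with what the drawing shows. In `C/[N:4]=[N:5]/[C:8]1(C)CN[C:9]1=O` the carbonyl carbon C9 sits in a four-membered ring, joined to the ring nitrogen on one side and to C8 on the other. C8 has no hydrogen: it carries a methyl group, the ring methylene, C9 and the azo nitrogen N5. N5 is double-bonded to N4, and N4 carries a methyl group. In `C[N:4]1[N:5]=[C:8](C)CN[C:9]1=O` the ring has six members, and N4 is now inside it, next to the carbonyl carbon.

Four bonds are involved. N4-C9 forms. C9-C8 breaks. C8-N5 rises to a double bond, and N4-N5 drops to a single bond. The acyl carbon therefore moves from C8 to N4, and the reacting atoms N4, N5, C8 and C9 make a ring of four atoms at the transition state.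

What would one guess from the structures alone? The forecaster reasoned that the lone pair on N4 could swing toward the carbonyl carbon. It reasoned that the lactam carbonyl should take up a nucleophile readily, so N4-C9 was expected to develop before C9-C8 lets go. The forecaster concluded that the path should therefore look like an addition stage and then a cleavage stage, both within a single transition state. The forecaster argued that the step should release a good deal of energy, so the transition state should not lie late, and it guessed a central position. The forecaster thought the azo unit would have to bend sharply and give up part of its pi bond, so the barrier was expected to be appreciable.

Now the walk along the path. Conventions for these notes: energies are given in electronic energy at B3LYP-D3(BJ)/def2-SVP in the gas phase, unless something else is named, and a barrier is counted from the minimum at the reactant end of the path. Also, the charges are IAO charges and the bond orders are of Wiberg's kind, in the IAO basis.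

On the way up, the pair to watch is the contact between N4 and the carbonyl carbon against the old ring bond: at 24% of the stretch of the path in which the bonds change the electronic energy at B3LYP-D3(BJ)/def2-SVP in the gas phase is 30.4 kcal/mol above the minimum at the reactant end of the path, with N4-C9 at 2.14 Å (bond order 0.14), C9-C8 at 1.85 Å (0.70).

Where is the top? The calculation puts it like this: the transition state comes at 47% of the stretch of the path in which the bonds change. On its position, the blind forecast that the transition state would be central holds: judged by how far the bond changes have come, the transition state is central.

How high is it? The calculation gives a barrier of 42.6 kcal/mol in electronic energy above the minimum at the reactant end of the path at B3LYP-D3(BJ)/def2-SVP in the gas phase. Single points on the same geometries give a barrier of 48.7 kcal/mol in electronic energy above the minimum at the reactant end of the path at ωB97M-V/def2-TZVP//B3LYP-D3(BJ)/def2-SVP in the gas phase. On the height, the blind forecast of 31.0 kcal/mol for the barrier in electronic energy above the minimum at the reactant end of the path at B3LYP-D3(BJ)/def2-SVP in the gas phase came out 11.6 kcal/mol too low.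

Next, the same two bonds on the product side of the top: at 75% of the stretch of the path in which the bonds change the electronic energy at B3LYP-D3(BJ)/def2-SVP in the gas phase is 10.1 kcal/mol above the minimum at the reactant end of the path, with N4-C9 at 1.54 Å (bond order 0.87), C9-C8 at 2.43 Å (0.01).

Do the two bonds change one after the other? The midpoints of the two changes are the thing to check. According to the calculation, N4-C9 reaches half of its change at 52% of the stretch of the path in which the bonds change, and C9-C8 reaches half of its change at 45% of that stretch. On the sequence: the blind forecast that N4-C9 would change before C9-C8 along the path has the numbers leaning against it: they put C9-C8 ahead, though not by enough on every measure for a firm call.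

Last question, the overall shape of the path: the forecast that the path would run in two stages does not hold: along the path the bonds change in one stage.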